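Which bonds have to be made and broken in `C/[N:1]=[CH:2]/[C:7](C(F)F)=[N+:9]=[N-:6]>>C[n:1]1[cH:2][c:7](C(F)F)[n:9][n:6]1`, what sits at the reacting atoms, and what barrier does the step have?

As drawn, from left to right, this step is a ring closure of an alpha-diazoimine to a 1,2,3-triazole.

N1-N6 is the one bond that has to be made, and no bond has to be broken outright: the five atoms N1, C2, C7, N9 and N6 already stand in one unbranched chain, and the new bond joins its two ends. In the reactant, N1-C2 is the double bond of the imine. N1 carries a methyl group, and C2 carries one hydrogen. C2-C7 is drawn as a single bond, the link between the imine and the diazo group. C7 is the diazo carbon, and it bears the difluoromethyl group, which stays on C7 through the step. N9 is the central nitrogen of the diazo group and has the formal positive charge. N6 is the terminal nitrogen, has the formal negative charge and is bonded to N9 alone. N9-N6 is drawn as a double bond.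

As N1-N6 forms, N1-C2 and C7-N9 drop to single bonds and C2-C7 rises to a double bond. The product is a five-membered ring of N1, C2, C7, N9 and N6, with the formal charges gone from N9 and N6. N1 now bears the methyl group, C2 and N6, and N6 now stands between N1 and N9.

Barriers from the minimum at the reactant end of the path, in electronic energy, in the gas phase, on geometries optimised at B3LYP-D3(BJ)/def2-SVP.

Between M06-2X/def2-TZVP and ωB97M-V/def2-TZVP this step's barrier moves by -2.2 kcal/mol: from 10.6 kcal/mol to 8.4 kcal/mol.

For that change the class's median is -2.2 kcal/mol over 31 steps computed alike; eight of ten lie between -2.3 kcal/mol and -2.2 kcal/mol; this step lies at the upper edge of that span.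

Add the class's median to a barrier at M06-2X/def2-TZVP: in eight of ten or more of these steps the sum lay within 0.1 kcal/mol of the barrier at ωB97M-V/def2-TZVP; on a next step of the class allow for as much.

For this step too the sum came within the allowance: 8.4 kcal/mol, 0.0 kcal/mol from its barrier at ωB97M-V/def2-TZVP; without the median added the miss is 2.2 kcal/mol; this step is itself among the 31 steps counted.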